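Bonds to break and make in `C[C@H:2]1[O:3][C@H:8]2CC[C@H:5]21>>C/[CH:2]=[CH:5]\CC[CH:8]=[O:3]`: C8-C5 and C2-O3 break, C2-C5 and O3-C8 each rise to a double bond. The bonds that change in this step: a carbon-carbon bond breaks, a carbon-oxygen bond breaks, a carbon-carbon single bond becomes a double bond and a carbon-oxygen single bond becomes a double bond; the members of its class, steps that start from one molecule, drawn from two public data sets and recomputed here, share this pattern. For the class it counts which bonds change and which of them share an atom, nothing else in the molecule; no member has more than 9 non-hydrogen atoms. The reactant is a saturated bicycle: two four-membered rings share the bond C8-C5. One ring holds the oxygen and runs C2, O3, C8, C5; the other is all carbon, closed by two methylene groups between C8 and C5. C2 bears the methyl group and one hydrogen. C5 bears one hydrogen and one of the methylene groups, and C8 bears one hydrogen and the other methylene group. O3 carries nothing beyond its two ring bonds, to C2 and C8. C2, C5 and C8 are all stereocentres as drawn. At the saddle point C2, O3, C8 and C5 form a ring of four atoms. The product is an open chain with two new features. One is a cis double bond C2-C5, where C2 now bears the methyl group and one hydrogen, and C5 one hydrogen and the methylene chain. The other is an aldehyde at the far end of that chain, where C8 bears one hydrogen and O3 is now the carbonyl oxygen. Barriers from the minimum at the reactant end of the path, in electronic energy, in the gas phase, on geometries optimised at B3LYP-D3(BJ)/def2-SVP. From M06-2X/def2-TZVP to ωB97M-V/def2-TZVP this step's barrier goes from 53.2 kcal/mol to 52.5 kcal/mol: by -0.7 kcal/mol. Of its class 99 steps are computed alike: for them that move has a median of -0.9 kcal/mol, and eight of ten lie between -1.5 kcal/mol and +0.7 kcal/mol: this step lies inside that span. Here the allowance outweighs the class's median move, -0.9 kcal/mol; for a next step computed alike expect the barrier at ωB97M-V/def2-TZVP within 1.6 kcal/mol of its barrier at M06-2X/def2-TZVP plus the class's median: of the steps counted, eight of ten or more bear that out. With nothing added this step's barriers at M06-2X/def2-TZVP and at ωB97M-V/def2-TZVP lie 0.7 kcal/mol apart; once the median is added the distance is 0.2 kcal/mol (the sum: 52.3 kcal/mol): within the allowance. This step is itself among the 99 steps counted.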